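The question: for the step that takes `O=[C:5]1[CH2:1][CH:7]=[CH:4][C@H:3](C2CCC2)[O:8]1` to carbon dioxide and `C=C/C=C\C1CCC1`, what barrier and reaction energy does each level of theory give on one set of optimised structures, and how far does each barrier lie from the value at the level of the geometry?

The ring of the reactant has six atoms: C5, C1, C7, C4, C3 and O8. C5 is the carbonyl carbon of a cyclic ester: it carries the exocyclic oxygen and is bonded to the ring oxygen O8 and to the methylene carbon C1. C3 carries one hydrogen and the cyclobutyl group, and it is bonded to O8 and to C4. The ring carbons C1, C7 and C4 carry only hydrogen, and C4 and C7 are joined by the ring's double bond.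

Two bonds break: C1-C5 breaks, and C3-O8 breaks. C1-C7 rises to a double bond. C4-C3 rises to a double bond. O8-C5 rises to a double bond. C7-C4 drops to a single bond.

The step drawn here, read from left to right, is a retro-hetero-Diels-Alder loss of carbon dioxide from a 3,6-dihydro-2-pyranone to a diene.

The saddle point and the minima on both sides were optimised at B3LYP-D3(BJ)/def2-SVP in the gas phase, and every other level here is a single point on those structures. How high is the barrier at the level of the geometry? What does each single point give for it? What reaction energy belongs to each level? How far does each single point lie from the level of the geometry?

In this answer, barriers are counted from the reactant at its lowest located minimum; unless something else is named they are given in electronic energy, in the gas phase, at B3LYP-D3(BJ)/def2-SVP. At the level of the geometry, the step faces a barrier of 41.7 kcal/mol in electronic energy above the reactant at its lowest located minimum at B3LYP-D3(BJ)/def2-SVP in the gas phase. The single point that shares this functional name gives a barrier of 41.7 kcal/mol in electronic energy above the reactant at its lowest located minimum at B3LYP/6-31G(d)//B3LYP-D3(BJ)/def2-SVP in the gas phase. The next single point brings a barrier of 49.8 kcal/mol in electronic energy above the reactant at its lowest located minimum at ωB97X-D/def2-SVP//B3LYP-D3(BJ)/def2-SVP in the gas phase. The third gives a barrier of 48.3 kcal/mol in electronic energy above the reactant at its lowest located minimum at ωB97M-V/def2-TZVP//B3LYP-D3(BJ)/def2-SVP in the gas phase.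

Now the reaction energies, in the same order of levels. The calculation assigns the step a reaction energy of 3.4 kcal/mol in electronic energy between the separate, relaxed molecules of the two sides at B3LYP-D3(BJ)/def2-SVP in the gas phase. Next stands a reaction energy of -0.9 kcal/mol in electronic energy between the separate, relaxed molecules of the two sides at B3LYP/6-31G(d)//B3LYP-D3(BJ)/def2-SVP in the gas phase. Then comes a reaction energy of 7.8 kcal/mol in electronic energy between the separate, relaxed molecules of the two sides at ωB97X-D/def2-SVP//B3LYP-D3(BJ)/def2-SVP in the gas phase. The remaining single point gives a reaction energy of 3.9 kcal/mol in electronic energy between the separate, relaxed molecules of the two sides at ωB97M-V/def2-TZVP//B3LYP-D3(BJ)/def2-SVP in the gas phase.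

That leaves the barriers, each single point set beside the level of the geometry. Taking the levels in the order used above, set against B3LYP-D3(BJ)/def2-SVP, B3LYP/6-31G(d)//B3LYP-D3(BJ)/def2-SVP moves the barrier, counted from the reactant at its lowest located minimum, by 0.0 kcal/mol, which counts as about the same, both in electronic energy in the gas phase. Next, set against B3LYP-D3(BJ)/def2-SVP, ωB97X-D/def2-SVP//B3LYP-D3(BJ)/def2-SVP raises the barrier, counted from the reactant at its lowest located minimum, by 8.1 kcal/mol, both in electronic energy in the gas phase. Finally, set against B3LYP-D3(BJ)/def2-SVP, ωB97M-V/def2-TZVP//B3LYP-D3(BJ)/def2-SVP raises the barrier, counted from the reactant at its lowest located minimum, by 6.6 kcal/mol, both in electronic energy in the gas phase.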